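Start with what sits on the reacting atoms in `C/[CH:7]=[CH:6]/[CH:9]=[CH:1]/Cl.CN(C)C(=O)[C:2]#[CH:4]>>CN(C)C(=O)[C:2]1=[CH:4][C@H:1](Cl)[CH:9]=[CH:6][C@@H:7]1C`: a methyl group on C7, a chlorine on C1, the dimethylamide group on C2, and only hydrogen on C4. C7-C2 and C1-C4 are the two new bonds, and they close a ring of six carbons. C6-C9 gains double-bond character. C7-C6 drops to a single bond, C9-C1 drops to a single bond, and C2-C4 drops from a triple to a double bond.

The step drawn here, read from left to right, is a Diels-Alder reaction with an alkyne as the dienophile.

Turning an acyl group about its bond to the alkyne carbon can give more than one saddle point, and only one of them is given here, so its barrier is not shown to be the lowest; a check of eight reactions of amide, aldehyde, trifluoromethyl ketone and diester alkynes (b3lyp-d3bj with def2-svp, up to five starts each) found two to four, the two lowest about the same in height on six, close on two.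

Now the forecast, working from the drawing alone. The forecaster reasoned that the amide should make the alkyne a reasonable partner for the diene, though an amide should be a weaker activator than an ester or ketone. The forecaster judged that neither the methyl nor the chlorine would speed the reaction much. It thought that joining C7 to C2 would put the two most substituted centres next to each other at some cost. The forecaster argued that the diene would have to adopt the s-cis form, and that this would cost energy as well. It expected a small further penalty from the chlorine at C1. A barrier a little above that of a simple activated alkene and diene pair would be the result. For the overall energy, the forecaster reasoned that two new sigma bonds and a ring alkene conjugated with the amide should take the reaction well downhill. It expected the lost diene conjugation to trim that gain slightly.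

Now for the computed step. Unless the sentence names something else, read every energy as electronic energy at ωB97M-V/def2-TZVP on geometries from B3LYP-D3(BJ)/def2-SVP in the gas phase and every barrier as measured from the separated molecules.

The saddle point sits at a 17.0 kcal/mol barrier at ωB97M-V/def2-TZVP//B3LYP-D3(BJ)/def2-SVP in the gas phase, in electronic energy, above the separated molecules. The blind forecast of 23.0 kcal/mol for the barrier in electronic energy above the separated molecules at ωB97M-V/def2-TZVP//B3LYP-D3(BJ)/def2-SVP in the gas phase was 6.0 kcal/mol too high.

Next I go through the kinds of energy for this same saddle point. Zero-point energy brings an 18.2 kcal/mol barrier at ωB97M-V/def2-TZVP//B3LYP-D3(BJ)/def2-SVP in the gas phase, in electronic energy with zero-point energy, above the separated molecules. Enthalpy gives a 17.5 kcal/mol barrier at ωB97M-V/def2-TZVP//B3LYP-D3(BJ)/def2-SVP in the gas phase, in enthalpy, above the separated molecules. On the cheaper level, going from electronic energy to enthalpy at B3LYP-D3(BJ)/def2-SVP in the gas phase moves the barrier, counted from the separated molecules, by 0.5 kcal/mol: the two values count as about the same. Harmonic free energy comes out as a 31.6 kcal/mol barrier at ωB97M-V/def2-TZVP//B3LYP-D3(BJ)/def2-SVP in the gas phase, in free energy (harmonic, 1 atm), above the separated molecules. The low-mode treatment yields a 32.4 kcal/mol barrier at ωB97M-V/def2-TZVP//B3LYP-D3(BJ)/def2-SVP in the gas phase, in free energy (low modes after Grimme, 1 atm), above the separated molecules.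

The standard state of a free energy for dissolved species is the reference concentration at which each of them is counted, a set molarity in place of a set gas pressure. On that reference, harmonic free energy gives a 29.7 kcal/mol barrier at ωB97M-V/def2-TZVP//B3LYP-D3(BJ)/def2-SVP in the gas phase, in free energy (harmonic, 1 M), above the separated molecules. With the low modes treated as before, the climb comes to a 30.5 kcal/mol barrier at ωB97M-V/def2-TZVP//B3LYP-D3(BJ)/def2-SVP in the gas phase, in free energy (low modes after Grimme, 1 M), above the separated molecules.

Now the same geometries at other levels. The barrier in electronic energy above the separated molecules in the gas phase, always with the saddle point and the minima on both sides as optimised at B3LYP-D3(BJ)/def2-SVP, comes to 10.6 kcal/mol at B3LYP-D3(BJ)/def2-SVP, 10.1 kcal/mol at B3LYP-D3(BJ)/6-31G(d), 14.2 kcal/mol at B3LYP-D3(BJ)/def2-TZVP, 18.5 kcal/mol at ωB97X-D/def2-TZVP and 17.0 kcal/mol at ωB97M-V/def2-TZVP.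

Measured against the geometry's own level, going from B3LYP-D3(BJ)/def2-SVP to B3LYP-D3(BJ)/6-31G(d)//B3LYP-D3(BJ)/def2-SVP, in electronic energy in the gas phase, moves the barrier, counted from the separated molecules, by 0.5 kcal/mol: the two values count as about the same. With the triple-zeta basis, going from B3LYP-D3(BJ)/def2-SVP to B3LYP-D3(BJ)/def2-TZVP//B3LYP-D3(BJ)/def2-SVP, in electronic energy in the gas phase, raises the barrier, counted from the separated molecules, by 3.6 kcal/mol. The change of functional comes next: going from B3LYP-D3(BJ)/def2-SVP to ωB97X-D/def2-TZVP//B3LYP-D3(BJ)/def2-SVP, in electronic energy in the gas phase, raises the barrier, counted from the separated molecules, by 7.9 kcal/mol.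

Continuum solvent comes last. At B3LYP-D3(BJ)/def2-SVP, in electronic energy, a conductor-like polarizable continuum model of toluene in place of the gas phase moves the barrier, counted from the separated molecules, by 1.0 kcal/mol: the two values count as about the same. The second model of that solvent behaves this way: at B3LYP-D3(BJ)/def2-SVP, in electronic energy, the SMD (solvation model based on density) continuum model of toluene in place of the gas phase raises the barrier, counted from the separated molecules, by 1.2 kcal/mol. For the other solvent, at B3LYP-D3(BJ)/def2-SVP, in electronic energy, a conductor-like polarizable continuum model of acetonitrile in place of the gas phase raises the barrier, counted from the separated molecules, by 1.8 kcal/mol. Its second model completes the set: at B3LYP-D3(BJ)/def2-SVP, in electronic energy, the SMD (solvation model based on density) continuum model of acetonitrile in place of the gas phase raises the barrier, counted from the separated molecules, by 1.7 kcal/mol.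

Last, where the step leads. The path ends with a -59.9 kcal/mol reaction energy at ωB97M-V/def2-TZVP//B3LYP-D3(BJ)/def2-SVP in the gas phase, in electronic energy, between the minima at the two ends of the path. The geometry's own level gives a -59.4 kcal/mol reaction energy at B3LYP-D3(BJ)/def2-SVP in the gas phase, in electronic energy, between the minima at the two ends of the path. The step also has a -64.5 kcal/mol reaction energy at ωB97M-V/def2-TZVP//B3LYP-D3(BJ)/def2-SVP in the gas phase, in electronic energy, between the separate, relaxed molecules of the two sides. The blind forecast of -47.0 kcal/mol for the reaction energy in electronic energy between the separate, relaxed molecules of the two sides at ωB97M-V/def2-TZVP//B3LYP-D3(BJ)/def2-SVP in the gas phase was 17.5 kcal/mol too high.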